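Question: for the step `C[S@:6](=[O:1])[C:8](C)(CCC1CC1)[CH3:5]>>C[S:6][OH:1].C[C:8](CCC1CC1)=[CH2:5]`, what does "the barrier" mean, and which numbers can be quoted for its one saddle point?

H5-O1 has to form, while H5-C5 and C8-S6 have to break. In the reactant, S6 carries a methyl group and O1. C8 bears S6, C5, a further methyl group and a chain of two methylene groups. That chain ends in a three-membered ring, drawn alike on both sides of the arrow. C5 is a methyl carbon and carries H5. H5 passes from C5 to O1 and S6 parts from C8, which gives `CSO` and the alkene `[CH2:5]=[C:8](C)CCC1CC1`. In the alkene, C5-C8 rises to a double bond, and in the other product, S6-O1 drops to a single bond. As drawn, from left to right, this step is a sulfoxide syn elimination.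

One molecule enters the step and two leave it. How high is the saddle point? From which point is the height counted? What becomes of the number on the same structures at other levels, and in a continuum around the molecule? Where does the step end?

Any answer needs a convention first. Unless something else is named, barriers are counted from the reactant at its lowest located minimum and given in electronic energy, in the gas phase, at ωB97M-V/def2-TZVP//B3LYP-D3(BJ)/def2-SVP. On that convention the step has a barrier of 34.4 kcal/mol above the reactant at its lowest located minimum, in electronic energy at ωB97M-V/def2-TZVP//B3LYP-D3(BJ)/def2-SVP in the gas phase.

The reactant end of the path offers a starting point of its own. That count comes to a barrier of 34.4 kcal/mol above the minimum at the reactant end of the path, in electronic energy at ωB97M-V/def2-TZVP//B3LYP-D3(BJ)/def2-SVP in the gas phase.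

Next comes the level of theory, with the geometries left as they are. In the calculation, level after level on the same structures (the saddle point and the minima on both sides, from B3LYP-D3(BJ)/def2-SVP), the barrier in electronic energy above the reactant at its lowest located minimum in the gas phase reads 21.8 kcal/mol at B3LYP-D3(BJ)/def2-SVP, 30.7 kcal/mol at PBE0-D3(BJ)/def2-TZVP, 29.6 kcal/mol at ωB97X-D/6-311+G(d,p), 27.4 kcal/mol at ωB97X-D/def2-SVP and 34.4 kcal/mol at ωB97M-V/def2-TZVP. Set against the level that gave the geometries, in electronic energy in the gas phase, the change from B3LYP-D3(BJ)/def2-SVP to PBE0-D3(BJ)/def2-TZVP//B3LYP-D3(BJ)/def2-SVP raises the barrier, counted from the reactant at its lowest located minimum, by 8.9 kcal/mol. On the same footing, in electronic energy in the gas phase, the change from B3LYP-D3(BJ)/def2-SVP to ωB97X-D/6-311+G(d,p)//B3LYP-D3(BJ)/def2-SVP raises the barrier, counted from the reactant at its lowest located minimum, by 7.8 kcal/mol. And on that footing once more, in electronic energy in the gas phase, the change from B3LYP-D3(BJ)/def2-SVP to ωB97X-D/def2-SVP//B3LYP-D3(BJ)/def2-SVP raises the barrier, counted from the reactant at its lowest located minimum, by 5.6 kcal/mol.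

The solvent shifts come last. For the first solvent, the barrier, counted from the reactant at its lowest located minimum, rises by 2.2 kcal/mol on the way from the gas phase into a conductor-like polarizable continuum model of acetonitrile, at B3LYP-D3(BJ)/def2-SVP, in electronic energy. With the second model of that solvent, the barrier, counted from the reactant at its lowest located minimum, rises by 1.4 kcal/mol on the way from the gas phase into the SMD (solvation model based on density) continuum model of acetonitrile, at B3LYP-D3(BJ)/def2-SVP, in electronic energy. For the other solvent, the barrier, counted from the reactant at its lowest located minimum, rises by 1.2 kcal/mol on the way from the gas phase into a conductor-like polarizable continuum model of toluene, at B3LYP-D3(BJ)/def2-SVP, in electronic energy. With its second model, the barrier, counted from the reactant at its lowest located minimum, moves by 0.4 kcal/mol on the way from the gas phase into the SMD (solvation model based on density) continuum model of toluene, at B3LYP-D3(BJ)/def2-SVP, in electronic energy: the two values count as about the same.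

That leaves the end of the step. The step has a reaction energy of 11.5 kcal/mol between the minima at the two ends of the path, in electronic energy at ωB97M-V/def2-TZVP//B3LYP-D3(BJ)/def2-SVP in the gas phase. The path also shows a reaction energy of 3.0 kcal/mol between the minima at the two ends of the path, in electronic energy at B3LYP-D3(BJ)/def2-SVP in the gas phase.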